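`[CoH:5]<-1(<-[CH2:6]=[CH:2]1CNC(=S)N/N=C1/c2cc(OC(F)(F)F)ccc2NC1=O)(<-[C-:3]#[O+])(<-[C-]#[O+])<-[P:4](C)(c1ccccc1)C`

My organic partner is an allyl thiosemicarbazone of a trifluoromethoxy isatin, and its alkene C2-C6 sits side-on on cobalt Co5: `[CoH:5]<-1(<-[CH2:6]=[CH:2]1CNC(=S)N/N=C1/c2cc(OC(F)(F)F)ccc2NC1=O)(<-[C-:3]#[O+])(<-[C-]#[O+])<-[P:4](C)(c1ccccc1)C>>[Co:5](<-[C-:3]#[O+])([CH2:6][CH2:2]CNC(=S)N/N=C1/c2c(ccc(OC(F)(F)F)c2)NC1=O)(<-[P:4](c1ccccc1)(C)C)<-[C-]#[O+]`. I read the rest of the organic part first. The isatin is a benzene ring fused to a lactam ring, the trifluoromethoxy group sits on the benzene ring, and a methylene links C2 to the thiourea nitrogen. What happens here is a hydride shift from cobalt to the inner carbon of a bound alkene. I turn to the metal, where H5 sits as a hydride. At the start Co5 bears dimethylphenylphosphine and two carbon monoxide ligands. In the end drawing Co5 holds C6 as a cobalt alkyl, and C2 carries the former H5. Energies and coordinates rest on OrbMol v2, which is a neural network potential; OrbMol v2 approximates ωB97M-V/def2-TZVPD, and a small network taught at that level on like steps corrected both geometries and energies. Which contacts change along the way? C2-H5 forms, and Co5-H5 and Co5-C2 pass into an agostic contact. Does the metal let go of its hydrogen entirely? It is not drawn, but at the end H5 and C2 are still held by Co5, an agostic contact. Which spin state do I take for the cobalt? The complex was taken as a singlet at all three points. How does the alkene sit against the hydride? The alkene starts turned across the bond from Co5 to H5 and has not fully lined up at the transition state. Where does the phosphine go? On Co5, P4 starts beside H5, and at the end it still stands beside H5. Do other ligand arrangements compete? Forms with the ligands rearranged were not computed. Might the thiocarbonyl group or the imine nitrogen take the hydride instead? No other reactive group of the molecule was tried. Now I walk through the geometry, starting with the new contact. C2-H5 is 1.75 Å at the saddle and 1.19 Å in the second minimum. On the metal side, Co5-H5 measures 1.49 Å in the transition structure, against 1.47 Å in the first minimum and 1.70 Å in the second minimum. I follow the carbon that leaves the metal: Co5-C2 is 2.05 Å in the first minimum, 2.11 Å in the transition structure and 2.19 Å in the second minimum. I look at the alkene next: in the first minimum C2-C6 is 1.40 Å, at the transition state 1.40 Å, in the second minimum 1.49 Å. Its outer carbon tells me the rest of the story. Co5-C6 goes from 2.05 Å in the transition state to 1.95 Å in the second minimum. The angle C6-Co5-H5 measures 90° at the saddle point. I check the carbonyl at C3 as well: Co5-C3 moves from 1.81 Å through 1.78 Å at the saddle point to 1.76 Å. Counting starts at the first minimum, with gas-phase electronic energy. I read a barrier of 9.7 kcal/mol and 8.0 kcal/mol for the reverse step. The barrier rests on a single initial conformer. The end lies 1.7 kcal/mol above the start. The earlier and later steps of the cycle were left out. I add a last note to my sums. Electronic energies include no zero-point energy, while a hydrogen moves in this step.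

Which carbon ends on cobalt was set by the drawing and not found by the calculation.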